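A: In `COC(=O)C[C:7]#[C:9][C:2]1([O:5][S:1]C)CCC1>>COC(=O)C[C:7](=[C:9]=[C:2]1CCC1)[S@@:1](C)=[O:5]`, which bonds have to change, and how far does the barrier of this step depend on the kind of calculation?

B: One bond has to be made and one has to be broken: C7-S1 forms and C2-O5 breaks. As drawn, from left to right, this step is a [2,3]-sigmatropic rearrangement of a propargylic sulfenate to an allenyl sulfoxide. In the reactant, C7 and C9 are the two carbons of the alkyne. C7 carries a methylene group joined to the methyl ester group, and C9 is attached to C2. C2 is a member of a four-membered carbon ring, and it also bears O5. O5 is singly bonded to S1, and S1 carries a methyl group. At the saddle point the reacting atoms C7, C9, C2, O5 and S1 form a ring of five atoms. In the product, C9-C2 rises to a double bond and O5-S1 rises to a double bond. C7-C9 is drawn as a double bond there, and C7, C9 and C2 are the three carbons of the allene. C7 now bears the sulfoxide sulfur S1 next to the methylene group. Both barriers are electronic energies in the gas phase, counted from the reactant at its lowest located minimum, on geometries from B3LYP-D3(BJ)/def2-SVP. This step's barrier reads 25.0 kcal/mol at B3LYP/def2-SVP and 21.5 kcal/mol at B3LYP-D3(BJ)/def2-SVP, a move by -3.5 kcal/mol. Of its class 138 steps are computed alike: for them that move has a median of -2.6 kcal/mol, and eight of ten lie between -3.9 kcal/mol and -0.5 kcal/mol: this step lies inside that span. Take the barrier at B3LYP/def2-SVP of a next step computed alike and add the median of its class; the barrier at B3LYP-D3(BJ)/def2-SVP should lie within 2.1 kcal/mol of that: it held in eight of ten or more of these steps. By themselves this step's two barriers differ by 3.5 kcal/mol; the sum comes to 22.4 kcal/mol with the median, 0.9 kcal/mol away: within the allowance. This step is not among the 138 steps counted.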